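`Fc1ccc([C:4]#[N+:9][CH2-:8])cc1.c1ccc([C:2]#[CH:7])nc1>>Fc1ccc([C:4]2=[N:9][CH2:8][CH:7]=[C:2]2c2ccccn2)cc1`

`Fc1ccc([C:4]#[N+:9][CH2-:8])cc1.Fc1ccc([C:2]#[CH:7])cc1>>Fc1ccc([C:4]2=[N:9][CH2:8][CH:7]=[C:2]2c2ccc(F)cc2)cc1`

The pair shown is made of two reactions of a single class: each time, from left to right as drawn, a 1,3-dipolar cycloaddition of a nitrile ylide to an alkyne.

Both reactions start from the same nitrile ylide on the left-hand side: C4 carries a 4-fluorophenyl group and is triply bonded to N9, which is singly bonded to the methylene end C8, with a formal positive charge on N9 and a formal negative charge on C8. Beside it stands a terminal alkyne, whose C7 bears a hydrogen and whose C2 bears the varied group. The right-hand side of each reaction is one neutral molecule containing a five-membered ring. That ring runs through C4, N9, C8, C7 and C2. It holds two new bonds, C4-C2 and C8-C7, which the left-hand side lacks. C2-C7 is drawn as a triple bond on the left-hand side and as a double bond on the right-hand side. The carbon-nitrogen bond joining C4 and N9 is drawn triple on the left-hand side and double on the right-hand side, and the formal charges are gone. The one group changed is the group on C2: a 2-pyridyl ring in the 2-pyridyl member, a 4-fluorophenyl ring in the 4-fluorophenyl member. On both sides of each reaction this group stands directly on C2, an atom whose bonds change. The atoms that differ lie further off: the ring nitrogen of the 2-pyridyl member is bonded to the ring carbon attached to C2, and the fluorine of the 4-fluorophenyl member stands on the ring carbon opposite the one attached to C2.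

Lower means more negative or less positive, and a lower member is named only where the two differ by more than 1.0 kcal/mol; the structures of reactants and products were optimised once, at B3LYP-D3(BJ)/def2-SVP, and their harmonic frequencies come from that level too; the four reaction energies are computed at B3LYP-D3(BJ)/def2-SVP for the gas phase; one definition serves both members: right-hand side less left-hand side, taken between the separate, relaxed molecules of the two sides; zero-point correction means adding, for each molecule, the energy that its harmonic vibrations keep at absolute zero. The 2-pyridyl member's reaction energy in electronic energy amounts to -93.0 kcal/mol, the 4-fluorophenyl member's to -90.8 kcal/mol; the 2-pyridyl member's reaction energy is the lower of the two, by 2.2 kcal/mol. In the zero-point-corrected energy the 2-pyridyl member shows a reaction energy of -87.6 kcal/mol, the 4-fluorophenyl member one of -85.5 kcal/mol; the two differ by 2.1 kcal/mol, with the 2-pyridyl member the lower. The 4-fluorophenyl member's reaction energy less the 2-pyridyl member's equals the energy of an exchange on paper, in which the 4-fluorophenyl member's reaction runs forwards and the 2-pyridyl member's backwards. The step from electronic energy to the zero-point-corrected energy changes the reaction energy of the 2-pyridyl member by +5.4 kcal/mol and that of the 4-fluorophenyl member by +5.3 kcal/mol; that takes the difference from +2.2 kcal/mol to +2.1 kcal/mol: a change of 0.1 kcal/mol. The count for this class covers 330 pairs built from 305 reactions: signs aside, the median is 5.7 kcal/mol for a reaction energy's shift and 0.1 kcal/mol for a difference's change, and 0.5 kcal/mol bounds the change in eight pairs out of ten; of 193 pairs with a lower member in electronic energy, that member is still the lower in the zero-point-corrected energy in 187, the other one in none, and the call is too close in 6; this pair was itself counted for the class. On a further pair from this class, the difference in electronic energy serves as the estimate in the zero-point-corrected energy, to within 0.5 kcal/mol eight times out of ten; in 187 of the 193 ranked pairs the lower member stays the same; one reaction energy alone shifts by 5.7 kcal/mol in the median, at least double the 0.1 kcal/mol of a difference; what is measured is the change of the kind of energy, not the error of the harmonic treatment. This pair's own difference changes by 0.1 kcal/mol between the two settings, within the rule's 0.5 kcal/mol; the ranking is the same both times: the 2-pyridyl member lies lower in electronic energy and in the zero-point-corrected energy.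

How often such an estimate holds was counted on some computed cases of the class; for further cases it may hold less often.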